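`COc1ccccc1[N:2]=[N+:4]=[N-:8].C[C:9]#[C:6]Br`

Two bonds have to be made, N2-C9 and N8-C6, and the drawn structures mark none as broken outright. N4-N8 and C9-C6 stay in place, and their bond orders go down. The azide `COc1ccccc1[N:2]=[N+:4]=[N-:8]` brings N2 and N8, its two ends. The alkyne `C[C:9]#[C:6]Br` brings C9, which bears the methyl group, and C6, which bears the bromine. The product `COc1ccccc1-n1nnc(Br)c1C` holds a five-membered ring.

A sceptic wants to know what "the barrier" of this step refers to. There is one saddle point, but in what kind of energy is its height quoted? Does the answer move once vibrations and temperature enter? And what is the height measured from?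

First the convention has to be fixed: energies are given in electronic energy at ωB97M-V/def2-TZVP//B3LYP-D3(BJ)/def2-SVP in the gas phase, unless something else is named, and a barrier is counted from the separated molecules. On that footing the step has a barrier of 19.9 kcal/mol in electronic energy above the separated molecules at ωB97M-V/def2-TZVP//B3LYP-D3(BJ)/def2-SVP in the gas phase.

Is bare electronic energy all that has to be known? Zero-point energy is the vibrational energy that a molecule keeps even in its lowest vibrational state. With this term included, the step has a barrier of 20.5 kcal/mol in electronic energy with zero-point energy above the separated molecules at ωB97M-V/def2-TZVP//B3LYP-D3(BJ)/def2-SVP in the gas phase. What of enthalpy? Here the calculation arrives at a barrier of 20.2 kcal/mol in enthalpy above the separated molecules at ωB97M-V/def2-TZVP//B3LYP-D3(BJ)/def2-SVP in the gas phase.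

Free energy comes next, in its harmonic form, and the step shows a barrier of 32.0 kcal/mol in free energy (harmonic, 1 atm) above the separated molecules at ωB97M-V/def2-TZVP//B3LYP-D3(BJ)/def2-SVP in the gas phase. How much depends on the treatment of the low modes? With the modes handled after Grimme, the step has a barrier of 33.0 kcal/mol in free energy (low modes after Grimme, 1 atm) above the separated molecules at ωB97M-V/def2-TZVP//B3LYP-D3(BJ)/def2-SVP in the gas phase.

The standard state still has to be asked about. Harmonic modes give a barrier of 30.1 kcal/mol in free energy (harmonic, 1 M) above the separated molecules at ωB97M-V/def2-TZVP//B3LYP-D3(BJ)/def2-SVP in the gas phase. Low modes after Grimme give a barrier of 31.1 kcal/mol in free energy (low modes after Grimme, 1 M) above the separated molecules at ωB97M-V/def2-TZVP//B3LYP-D3(BJ)/def2-SVP in the gas phase.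

All of these count from the separated molecules. What happens when the count starts elsewhere? Then the step has a barrier of 26.6 kcal/mol in electronic energy above the complex of the two partners at ωB97M-V/def2-TZVP//B3LYP-D3(BJ)/def2-SVP in the gas phase. Enthalpy from the same complex comes out as a barrier of 25.5 kcal/mol in enthalpy above the complex of the two partners at ωB97M-V/def2-TZVP//B3LYP-D3(BJ)/def2-SVP in the gas phase. Free energy from that complex, with the low modes after Grimme, comes out as a barrier of 27.2 kcal/mol in free energy (low modes after Grimme, 1 atm) above the complex of the two partners at ωB97M-V/def2-TZVP//B3LYP-D3(BJ)/def2-SVP in the gas phase.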